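The task is to follow the step `C=C/[CH:3]=[N+:9](\C)[CH2-:1].C/[CH:7]=[CH:6]/OC(F)(F)F>>C=C[C@H:3]1[N:9](C)[CH2:1][C@H:7](C)[C@H:6]1OC(F)(F)F` from its reactant end to its product end, and to state which bonds change, where the transition state lies and how high the barrier is.

As drawn, from left to right, this step is a 1,3-dipolar cycloaddition of an azomethine ylide to an alkene.

At the reactant end the two partners are still separate, and the drawing shows what each brings. In the ylide, C3 carries a vinyl group and is drawn with a double bond to N9. N9 bears the positive formal charge and a methyl group, and it is also bonded to C1, a methylene end with the negative formal charge. In the alkene, C6 and C7 are joined by a double bond. C7 carries a methyl group, and C6 carries the oxygen of the trifluoromethoxy group.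

Two bonds form, C3-C6 and C1-C7. Each end of the dipole meets one alkene carbon: C3 meets the carbon that bears the oxygen, and C1 meets the carbon that bears the methyl group. N9 is the middle atom of the dipole and gains no new partner.

The new ring has five atoms: C3, N9, C1, C7 and C6. In the drawing, C3-N9 drops to a single bond and C6-C7 drops to a single bond. The product shows no formal charges, and N9 there has three single bonds, to C3, to C1 and to its methyl group. The vinyl group stays on C3 with its own double bond intact, and the oxygen stays on C6. The transition state of this step is exo.

For all that comes now, unless the sentence names something else, read every energy as electronic energy at B3LYP-D3(BJ)/def2-SVP in the gas phase and every barrier as measured from the complex of the two partners. Likewise, bond orders are Wiberg bond orders in the IAO basis.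

Where does the transition state lie? 37% of the stretch of the path in which the bonds change lies before the transition state. C3, C6, C1 and C7 are the atoms to look at here: at 37% of the stretch of the path in which the bonds change, the electronic energy at B3LYP-D3(BJ)/def2-SVP in the gas phase is 6.1 kcal/mol above the complex of the two partners, with C3-C6 at 2.41 Å (bond order 0.24), C1-C7 at 2.38 Å (0.28).

How high is the barrier? The climb comes out as a barrier that comes to 6.1 kcal/mol in electronic energy above the complex of the two partners at B3LYP-D3(BJ)/def2-SVP in the gas phase. Beside it stands a barrier that comes to 6.3 kcal/mol in electronic energy above the complex of the two partners at ωB97M-V/def2-TZVP//B3LYP-D3(BJ)/def2-SVP in the gas phase.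

How far along the way to the new ring is the transition state? Early or late is judged here by the bond orders: on average the two forming bonds have come 26% of their way at the transition state (early under 40%, late over 60%), which makes it early; the place on the way, in per cent of the stretch, is a second measure. Along the path the bonds change in one stage.

C3-C6 and C1-C7 are again the bonds to look at: at 77% of the stretch of the path in which the bonds change, the electronic energy at B3LYP-D3(BJ)/def2-SVP in the gas phase is 14.7 kcal/mol below the complex of the two partners, with C3-C6 at 1.99 Å (bond order 0.71), C1-C7 at 1.87 Å (0.81).

The path goes on beyond the point at 77% of that stretch: the energy there is still 33.8 kcal/mol above the minimum at the product end of the path. The step has a reaction energy that comes to -48.5 kcal/mol in electronic energy between the minima at the two ends of the path at B3LYP-D3(BJ)/def2-SVP in the gas phase. Endo and exo go by the alkene's methyl group here, and not by its ether group. For steps of this kind the more reliable ωB97M-V/def2-TZVP puts the reaction energy about 9 kcal/mol lower than B3LYP-D3(BJ)/def2-SVP does, which would make it about -58 kcal/mol for this step.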